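The forecaster had the drawn structures, the list of bonds that change, and the level and medium of the calculation, and nothing else: no geometry, no energy, no bond order. So let us start where it started, with the drawings.

The reactant is `C/[N:3]=[N:6]/[C:4](C)(C)[C:9](=O)O`. C4 is a quaternary carbon: it carries two methyl groups, the carboxyl carbon C9 and the azo nitrogen N6, and N6 is doubly bonded to N3, which bears a methyl group. The product is `C/[N:3]=[N+:6](\[C:9](=O)O)[C-:4](C)C`. There the carboxyl group sits on N6. N6 is drawn with a positive formal charge and three neighbours, and C4 is drawn with a negative formal charge and keeps its two methyl groups. Reading one drawing against the other, the C9-N6 bond forms and the C4-C9 bond breaks. The carboxyl group moves from one atom to its direct neighbour, so C9, C4 and N6 make up a three-membered ring on the way across, with N3 outside it.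

From these drawings the forecaster reasoned that the charge-separated product would be poorly stabilised. It mistakenly thought that a negative carbon with two methyl groups should get only weak help from the cationic nitrogen next to it; in fact the product is an azomethine imine, in which conjugation through that nitrogen delocalises the negative charge onto N3. It also judged that a carboxyl group should migrate poorly. The forecaster concluded that the product would lie well above the reactant in energy. It inferred that the transition state should therefore look like the product, with the carboxyl group largely handed over. It expected C4-C9 to be stretched well beyond an ordinary single bond and C9-N6 to be fairly short already. It expected the barrier to be very large, and it thought that both the tight three-membered arrangement and the poorly stabilised product should add to the cost.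

Now to the optimised structures, geometry to begin with. The old bond starts with C4-C9 measuring 1.54 Å at the reactant end of the path. At the top of the path the computed structure has C4-C9 measuring 1.89 Å at the transition state. On that distance, the forecast of 2.05 Å for C4-C9 is 0.16 Å longer than the calculated value. For the new bond, the same structure has C9-N6 measuring 1.54 Å, and the forecast of 1.85 Å for C9-N6 is 0.31 Å longer than the calculated value. For reference, the migration ends with C9-N6 measuring 1.47 Å at the product end of the path.

Lengths are one way of asking how far the transfer has gone; bond orders are another. A word on terms: by bond order is meant the Wiberg bond order in the IAO basis, by charge the IAO charge, at B3LYP-D3(BJ)/def2-SVP. The saddle point shows a C9-N6 bond order of 0.73 at the transition state and a C4-C9 bond order of 0.40. Put as progress, C9-N6 has made 83% of its change in bond order, while C4-C9 has made 56% of its change in bond order. Across both bonds, the two forming and breaking bonds have made 70% of their change in bond order on average. Concerning where the saddle point sits along the way, the blind forecast that the transition state would be late holds: this is a late transition state.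

The two bonds that keep their place in the drawings can be looked at as well. The calculation finds a C4-N6 bond order of 1.10 at the transition state and an N6-N3 bond order of 1.47. The charges tell how the drawn formal charges appear at this point of the migration. N6 begins with a charge of -0.15 e on N6 at the reactant end of the path and has a charge of 0.00 e on N6 at the transition state. C4 begins with a charge of 0.09 e on C4 at the reactant end of the path and has a charge of 0.11 e on C4 at the transition state.

That leaves the energies, and a convention for them: unless something else is named, an energy here is an electronic energy at ωB97M-V/def2-TZVP on geometries from B3LYP-D3(BJ)/def2-SVP in the gas phase, and a barrier is counted from the minimum at the reactant end of the path. Going from reactant to product costs a reaction energy of 34.0 kcal/mol in electronic energy between the minima at the two ends of the path at ωB97M-V/def2-TZVP//B3LYP-D3(BJ)/def2-SVP in the gas phase. The climb to the saddle point is a barrier in electronic energy above the minimum at the reactant end of the path at ωB97M-V/def2-TZVP//B3LYP-D3(BJ)/def2-SVP in the gas phase that comes to 56.0 kcal/mol. The blind forecast of 62.0 kcal/mol for the barrier in electronic energy above the minimum at the reactant end of the path at ωB97M-V/def2-TZVP//B3LYP-D3(BJ)/def2-SVP in the gas phase lies 6.0 kcal/mol over the calculated value.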